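`O=[C:9]=[CH:1]F.CC(C)(C)OC[CH:7]=[O:3]>>CC(C)(C)OC[C@H:7]1[C@@H:1](F)[C:9](=O)[O:3]1`

`O=[C:9]=[CH:1]Cl.CC(C)(C)OC[CH:7]=[O:3]>>CC(C)(C)OC[C@H:7]1[C@@H:1](Cl)[C:9](=O)[O:3]1`

The two reactions drawn here belong to one class: read from left to right, each is a [2+2] cycloaddition of a ketene with a carbonyl compound to a beta-lactone.

The aldehyde stays the same in the fluoro member and the chloro member: tert-butoxyacetaldehyde, with C7 as its carbonyl carbon and O3 as its carbonyl oxygen. A methylene group joins C7 to the ether oxygen, and that oxygen carries a tert-butyl group. The other partner in each reaction is a ketene. Its central carbon, C9, holds a doubly bonded oxygen, and its end carbon, C1, carries one hydrogen and one halogen. The same bonds change in both reactions. C1-C7 forms, and C9-O3 forms. C1-C9 drops to a single bond, and C7-O3 drops to a single bond. Every atom of both partners ends up in the product. The one group that is changed is the halogen: fluorine in the fluoro member, chlorine in the chloro member. It sits directly on C1, an atom that gains a bond, and the ether side chain on the other partner stays where it is, on C7. Each product is a four-membered ring of three carbons and one oxygen, with the carbonyl oxygen outside the ring and the halogen on the ring carbon beside the carbonyl.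

Both levels are asked on one set of geometries, optimised at B3LYP-D3(BJ)/def2-SVP; the two barriers have one kind of zero: the separated molecules; two barriers that lie 1.0 kcal/mol or less apart count as too close to call; every barrier below is an electronic energy in the gas phase. At M06-2X/def2-TZVP, the fluoro member has a barrier of 12.1 kcal/mol and the chloro member one of 20.4 kcal/mol; the fluoro member's is the lower by 8.3 kcal/mol. For the fluoro member the barrier at ωB97M-V/def2-TZVP is 10.9 kcal/mol, for the chloro member it is 19.4 kcal/mol: the two lie 8.5 kcal/mol apart, and the fluoro member has the lower barrier. The barriers move by -1.2 kcal/mol for the fluoro member and by -1.0 kcal/mol for the chloro member between M06-2X/def2-TZVP and ωB97M-V/def2-TZVP; with its sign, as the chloro member's barrier less the fluoro member's, the gap reads +8.3 kcal/mol and then +8.5 kcal/mol: a move of 0.2 kcal/mol. Over 461 counted pairs, made of 357 reactions of this class, the sizes of the moves have these medians: 1.0 kcal/mol for a barrier, 0.2 kcal/mol for a gap; for eight of ten gaps the move is 0.6 kcal/mol or less; of the 335 pairs whose gap is called at M06-2X/def2-TZVP, the order is kept at ωB97M-V/def2-TZVP by 322, turned round by none and too close to call for 13; this pair is one of those counted. With a further pair of the class in view, the gap at M06-2X/def2-TZVP stands for the gap at ωB97M-V/def2-TZVP, give or take 0.6 kcal/mol in eight cases of ten; the barriers themselves move at least twice as far: 1.0 kcal/mol in the median against 0.2 kcal/mol; these numbers leave aside how near either level comes to the truth. This pair's gap moves by 0.2 kcal/mol, within the 0.6 kcal/mol that eight of ten keep; the fluoro member has the lower barrier at M06-2X/def2-TZVP and at ωB97M-V/def2-TZVP alike: the order holds.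

How often such an estimate holds was counted on some computed cases of the class; for further cases it may hold less often.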